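Faced with `C(CSC[C@@H](C(O)=O)NC(c1ccc(cc1)-[c:5]1[n:10][n:9][c:3](C)[n:4][n:11]1)=O)C=C.[CH:6]1=[CH:2][C@@H]2CC[C@H]1C2>>[N:9]1=[N:10][C@:5]2(c3ccc(C(N[C@@H](CSCCC=C)C(=O)O)=O)cc3)[C@H:2]3[C@@H]4CC[C@@H](C4)[C@H:6]3[C@@:3]1(C)[N:4]=[N:11]2`, the forecaster thought that the tetrazine ring was electron-poor and that the norbornene double bond would add across its carbons C3 and C5. This is a cycloaddition of an alkene to a tetrazine, as far as the bicycle that still holds nitrogen. Two bonds form, C5-C2 and C3-C6, and C2-C6 becomes single. The aryl group stands on C5 and the methyl group on C3. In the product N10-N9 and N4-N11 are drawn as double bonds, and all four ring nitrogens remain in the bicycle.

The forecaster reasoned that the low-lying acceptor orbital of the ring was concentrated on C3 and C5. The para amide was thought to make the ring slightly more electron-poor. The forecaster pictured the norbornene double bond as pyramidalised, which should make its distortion cheaper. Dispersion attraction between the partners should lower the electronic barrier further. From these points the forecaster inferred a figure for that barrier, counted from the separate molecules.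

The forecaster then turned to the shape of the saddle point. It expected an early structure, with both forming bonds long. The forecaster reasoned that the two ends of the ring would differ. The forecaster argued that C3 carried only a small methyl group and that the aryl group on C5 had to stay roughly coplanar to remain conjugated. Bonding at C5 should cost that conjugation and add contact with the norbornene. Bonding at C3 should let the aryl group stabilise the electron density building up at the other end of the ring. The forecaster expected mild asynchrony, with C3-C6 the somewhat shorter bond and C5-C2 the somewhat longer one.

Now the calculation. Behind both geometries and energies stands a neural network potential, OrbMol v2. The potential approximates ωB97M-V in def2-TZVPD. A small network trained on similar steps at the potential's target DFT level corrected geometries and energies alike. The zero is the isolated molecules, in gas-phase electronic energy.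

The reactants face a barrier that comes to 7.6 kcal/mol. The blind forecast of 8.0 kcal/mol for the barrier lay 0.4 kcal/mol too high. For the step as a whole there is a reaction energy of -29.8 kcal/mol between the separate, relaxed molecules of both sides. The barrier belongs to a single initial conformer.

Next come the bonds themselves. Charges and Wiberg bond orders stem from GFN2-xTB. The two forming bonds show a bond order of 0.27 for C5-C2 in the transition structure and a bond order of 0.30 for C3-C6. The alkene carbons show a bond order of 1.51 for C2-C6. The ring bonds at the aryl end show a bond order of 1.21 for C5-N10 and a bond order of 1.25 for C5-N11. Those at the methyl end show a bond order of 1.22 for N9-C3 and a bond order of 1.25 for C3-N4. The two nitrogen-nitrogen bonds show a bond order of 1.56 for N10-N9 and a bond order of 1.51 for N4-N11.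

Distances give the other view of the same structures. The new carbon-carbon bonds appear as C5-C2 at 1.56 Å at the end of the path and C3-C6 at 1.55 Å in the path's last minimum. The forming bond at the aryl end shows a C5-C2 distance of 2.20 Å at the transition state. The forecast of 2.31 Å for C5-C2 was 0.11 Å too long. C5-C2 in the transition structure, 2.20 Å, is longer than C3-C6, 2.14 Å. The blind forecast of 2.20 Å for C3-C6 at the transition state turned out 0.06 Å too long.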